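`O=[N+]([O-])c1cccc([N:6]=[N+:7]=[N-:3])c1.C[C:2]#[CH:8]>>C[c:2]1[n:6](-c2cccc([N+](=O)[O-])c2)[n:7][n:3][cH:8]1`

`CC(C)[N:6]=[N+:7]=[N-:3].C[C:2]#[CH:8]>>CC(C)[n:6]1[n:7][n:3][cH:8][c:2]1C`

The pair shown is made of two reactions of a single class: from left to right as drawn, a 1,3-dipolar cycloaddition of an azide to an alkyne each time.

The single change between the two structures is the group on N6: the 3-nitrophenyl member carries a 3-nitrophenyl group there, the isopropyl member an isopropyl group. The left-hand side of each reaction holds two separate molecules: an organic azide with the nitrogen chain N6, N7, N3, and propyne, whose triple bond joins C2, which bears the methyl group, to the terminal C8, which bears hydrogen. The right-hand side of each holds one molecule, a triazole with a five-membered ring of N6, N7, N3, C8 and C2. In both members, the right-hand side has two bonds that the left-hand side lacks: N6-C2 forms and N3-C8 forms, and these close the ring. No bond is gone: each pair of atoms bonded on the left-hand side is still bonded on the right-hand side. The formal charges drawn on N7 and N3 are absent from the right-hand side.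

On the left-hand side, the changed group is bonded directly to N6, an atom of the new bond N6-C2. On the right-hand side, it stands on the same atom, now a ring nitrogen next to C2. In the 3-nitrophenyl member, a benzene-ring carbon is bonded to N6, and the nitro group stands two carbons along that ring, away from the atoms whose bonds change. In the isopropyl member, the central carbon of the group is bonded to N6.

Either member's reaction energy is a difference between the separate, relaxed molecules of the two sides: right-hand side less left-hand side; neither the kind of energy nor the medium changes: each number is an electronic reaction energy in the gas phase; at neither level is a structure relaxed again: reactants and products stand as optimised at B3LYP-D3(BJ)/def2-SVP; which member has the lower, that is the more negative, reaction energy is said only for differences above 1.0 kcal/mol.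

At M06-2X/def2-TZVP, -66.7 kcal/mol is computed as the reaction energy of the 3-nitrophenyl member, -70.5 kcal/mol as that of the isopropyl member; the two differ by 3.8 kcal/mol, with the isopropyl member the lower.

At ωB97M-V/def2-TZVP the 3-nitrophenyl member shows a reaction energy of -70.4 kcal/mol, the isopropyl member one of -73.9 kcal/mol; the difference comes to 3.5 kcal/mol, and the lower value belongs to the isopropyl member.

Subtracting the 3-nitrophenyl member's reaction energy from the isopropyl member's gives the energy of a formal exchange: the isopropyl member's reaction forwards, the 3-nitrophenyl member's backwards.

As the level changes, the 3-nitrophenyl member's reaction energy shifts by -3.7 kcal/mol, the isopropyl member's by -3.4 kcal/mol; the difference was -3.8 kcal/mol and becomes -3.5 kcal/mol: a change of 0.3 kcal/mol.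

For 420 pairs from 327 reactions of the class, the median shift of a reaction energy is 3.4 kcal/mol in size, the median change of a difference 0.2 kcal/mol; eight in ten differences change by 0.4 kcal/mol or less; a lower member is named at M06-2X/def2-TZVP in 291 pairs; at ωB97M-V/def2-TZVP that member stays lower in 268, gives way in none, and the call is too close in 23; that count includes this pair.

In the case of one more pair from this class, the difference at ωB97M-V/def2-TZVP can be put equal to the one at M06-2X/def2-TZVP, a rule that is off by 0.4 kcal/mol or less eight times out of ten; in 268 of the 291 ranked pairs the lower member stays the same; one reaction energy alone shifts by 3.4 kcal/mol in the median, at least double the 0.2 kcal/mol of a difference; the 0.4 kcal/mol reflects how the differences scatter, not how accurate either level is.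

The rule, applied to this pair, misses by 0.3 kcal/mol, within the 0.4 kcal/mol allowed; and the isopropyl member keeps the lower reaction energy from M06-2X/def2-TZVP to ωB97M-V/def2-TZVP.

How often such an estimate holds was counted on some computed cases of the class; for further cases it may hold less often.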